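`O=c1o[c:5](C(F)(F)F)[cH:7][cH:3][cH:4]1.CS[C:1]#[CH:8]>>CS[C:1]1=[CH:8][C@@H:4]2C(=O)O[C@@:5]1(C(F)(F)F)[CH:7]=[CH:3]2`

`O=c1o[c:5](C(F)(F)F)[cH:7][cH:3][cH:4]1.FC(F)(F)[C:1]#[CH:8]>>O=C1O[C@@:5]2(C(F)(F)F)[CH:7]=[CH:3][C@@H:4]1[CH:8]=[C:1]2C(F)(F)F`

Read from left to right, both reactions drawn here are of one class: each is a Diels-Alder reaction of a 2-pyrone with an alkyne.

The methylthio member and the trifluoromethyl member share one diene, the pyrone `O=c1[cH:4][cH:3][cH:7][c:5](C(F)(F)F)o1`. Its six-membered ring runs from the carbonyl carbon through the ring oxygen to C5, then on through C7 and C3 to C4, and C4 is bonded to the carbonyl carbon. C5 carries a trifluoromethyl group in both members, and C7, C3 and C4 each carry a hydrogen. The partner in each member is a terminal alkyne, with C8 bearing a hydrogen and C1 bearing the substituent. In both reactions the same two bonds form: C4-C8 and C5-C1. C4 and C5 are the ends of the diene, and no bond breaks. In the product, C3-C7 rises to a double bond, C4-C3 and C7-C5 are single bonds, and C1 and C8 are joined by a double bond.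

One group is changed: the substituent on C1, a methylthio group in the methylthio member, `[CH:8]#[C:1]SC`, and a trifluoromethyl group in the trifluoromethyl member, `[CH:8]#[C:1]C(F)(F)F`. In each member this group stands directly on a reacting atom, C1, the atom that takes up the new bond to C5. The products are the bicyclic lactones `CS[C:1]1=[CH:8][C@H:4]2[CH:3]=[CH:7][C@:5]1(C(F)(F)F)OC2=O` and `O=C1O[C@@:5]2(C(F)(F)F)[CH:7]=[CH:3][C@@H:4]1[CH:8]=[C:1]2C(F)(F)F`. C4 and C5 are their bridgeheads, linked by three bridges of two atoms each: the carbonyl carbon with the ring oxygen, C3 with C7, and C8 with C1. In each product the varied group stands on the alkene carbon bonded to C5.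

The barriers are told in electronic energy, in the gas phase; either member's barrier starts from the separated molecules; no structure is optimised anew for either level: the geometries are those of B3LYP-D3(BJ)/def2-SVP; a gap is called only where it is larger than 1.0 kcal/mol.

For the methylthio member the barrier at B3LYP-D3(BJ)/def2-SVP is 17.5 kcal/mol, for the trifluoromethyl member it is 18.0 kcal/mol: 0.5 kcal/mol apart, and so too close to call.

The methylthio member's barrier stands at 21.2 kcal/mol and the trifluoromethyl member's at 23.0 kcal/mol at B3LYP-D3(BJ)/def2-TZVP; the gap is 1.8 kcal/mol, and the lower barrier is the methylthio member's.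

The barriers move by +3.7 kcal/mol for the methylthio member and by +5.0 kcal/mol for the trifluoromethyl member between B3LYP-D3(BJ)/def2-SVP and B3LYP-D3(BJ)/def2-TZVP; the gap between the two, counted as the trifluoromethyl member's barrier less the methylthio member's, changes from +0.5 kcal/mol to +1.8 kcal/mol, by 1.3 kcal/mol.

For the 533 pairs counted in this class, which 315 reactions make up, the same change of level moves a barrier by 3.7 kcal/mol in the median and a pair's gap by 0.5 kcal/mol, sizes without sign; eight of ten gaps move by 1.0 kcal/mol or less; 344 of the pairs have a gap that is called at B3LYP-D3(BJ)/def2-SVP: at B3LYP-D3(BJ)/def2-TZVP the order is kept in 296 of these, turned round in none and too close to call in 48; the count holds this pair too.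

Where a further pair of the class comes in, carry the gap over from B3LYP-D3(BJ)/def2-SVP to B3LYP-D3(BJ)/def2-TZVP unchanged and allow 1.0 kcal/mol, which covers eight cases of ten; against a gap's 0.5 kcal/mol, a barrier's own median move is 3.7 kcal/mol: twice as much or more; how true either level is lies outside these numbers.

For this pair the gap's move is 1.3 kcal/mol: beyond the 1.0 kcal/mol of eight in ten; and an order that cannot be called at B3LYP-D3(BJ)/def2-SVP is called at B3LYP-D3(BJ)/def2-TZVP: the lower barrier is the methylthio member's.

How often such an estimate holds was counted on some computed cases of the class; for further cases it may hold less often.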